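The forecaster saw the structures and the bonds that change, and it saw no number of the calculation. What lay before it was this: `COC(=O)[N:7]=[N+:2]=[N-:3].CCC(=O)/[CH:1]=[CH:8]\C>>CCC(=O)[C@@H:1]1[N:3]=[N:2][N:7](C(=O)OC)[C@@H:8]1C`. As drawn, from left to right, this step is a 1,3-dipolar cycloaddition of an azide to an alkene. Partner A is `COC(=O)[N:7]=[N+:2]=[N-:3]`, which bears N2, N3 and N7, and partner B is `C/[CH:8]=[CH:1]\C(=O)CC`, which bears C1 and C8. The drawing settles a good deal. N7 carries the ester group, C1 carries the ketone group and C8 carries a methyl group. N7-C8 forms, N3-C1 forms, and a ring of five atoms closes. C8-C1 drops to a single bond, and N7-N2 drops to a single bond. The drawing says nothing about how high the barrier is, or how long the two new bonds are at the transition state. What can be reasoned from the structures alone?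

The forecaster reasoned that the ester group on N7 would drain partner A, and that the acyl group on C1 would drain partner B. It reasoned that two such partners would match poorly in their frontier orbitals, and that the barrier should stand noticeably above that of an azide on a simple electron-rich alkene. For the two new bonds the forecaster expected polarity to decide. C8 should be the electrophilic site, and N7 should pair with it, so N7-C8 should be the shorter distance and N3-C1 the longer one. The forecaster judged the new ring to be only partly pyramidalized, and it pictured a central transition state.

Before a height can mean anything, one has to ask how it is measured and from where. The level is PBE0-D3(BJ)/def2-TZVP//B3LYP-D3(BJ)/def2-SVP in the gas phase, the energies are given in electronic energy and a barrier is counted from the separated molecules, unless something else is named. How much does the height depend on the method? The barrier in electronic energy above the separated molecules in the gas phase, always with the saddle point and the minima on both sides as optimised at B3LYP-D3(BJ)/def2-SVP, comes to 11.1 kcal/mol at B3LYP-D3(BJ)/def2-SVP, 17.6 kcal/mol at B3LYP/6-31G(d), 11.4 kcal/mol at PBE0-D3(BJ)/def2-SVP, 15.7 kcal/mol at ωB97X-D/def2-SVP and 15.1 kcal/mol at PBE0-D3(BJ)/def2-TZVP. The blind forecast of 22.0 kcal/mol for the barrier in electronic energy above the separated molecules at PBE0-D3(BJ)/def2-TZVP//B3LYP-D3(BJ)/def2-SVP in the gas phase lies 6.9 kcal/mol over the calculated value.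

A careful reader will ask next whether a surrounding medium moves that figure. Going from the gas phase to a conductor-like polarizable continuum model of acetonitrile at B3LYP-D3(BJ)/def2-SVP, in electronic energy, raises the barrier, counted from the separated molecules, by 1.5 kcal/mol. Going from the gas phase to the SMD (solvation model based on density) continuum model of acetonitrile at B3LYP-D3(BJ)/def2-SVP, in electronic energy, moves the barrier, counted from the separated molecules, by 0.2 kcal/mol: the two values count as about the same. And what does the whole step amount to, from one side of the arrow to the other? For the step as drawn, the calculation has a -29.4 kcal/mol reaction energy between the separate, relaxed molecules of the two sides, in electronic energy at PBE0-D3(BJ)/def2-TZVP//B3LYP-D3(BJ)/def2-SVP in the gas phase.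

What is paid for on the way to the barrier top? One has to know what it costs to bring each partner into the shape it has at the transition state. The electronic distortion energy of partner A at B3LYP-D3(BJ)/def2-SVP in the gas phase, 22.6 kcal/mol, is larger than that of partner B, 6.4 kcal/mol. Against these costs stands an electronic interaction energy of -18.0 kcal/mol between the two distorted partners at the transition state at B3LYP-D3(BJ)/def2-SVP in the gas phase.

Now the geometry of that point. The reacting atoms form a ring of five atoms there, with the non-reacting carbonyl group on C1 s-cis. What are the two distances that matter? The optimised structure has an N7-C8 distance of 2.11 Å at the transition state. The forecast of 2.08 Å for N7-C8 is 0.03 Å shorter than the calculated value and counts as a hit. The other new bond is N3-C1, and here the transition state shows an N3-C1 distance of 2.22 Å. The forecast of 2.30 Å for N3-C1 is 0.08 Å longer than the calculated value and counts as a hit.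

How much do those distances still have to cover? The finished ring has an N7-C8 distance of 1.48 Å at the product end of the path and an N3-C1 distance of 1.50 Å.

A distance is one measure, and a sceptic wants a second one. By bond order is meant the Wiberg bond order in the IAO basis, by charge the IAO charge, at B3LYP-D3(BJ)/def2-SVP. The bond order of N7-C8 at the transition state, 0.33, and that of N3-C1, 0.32, are about the same. Within the old frameworks the calculation has a bond order of 1.35 for N7-N2 at the transition state, a bond order of 1.46 for C8-C1 and a bond order of 2.16 for N2-N3.

Does the path pause anywhere on its way? The path runs in one stage, and along the path N7-C8 and N3-C1 change together. Where on that path does the transition state stand? N7-C8 has made 35% of its change in bond order at the transition state, and N3-C1 has made 33% of its change in bond order. On average the two forming bonds stand at 34% of their change in bond order. The blind forecast that the transition state would be central does not hold: this is an early transition state.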